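At the reactant end of the path stand two separate molecules. One is `O=C(C(F)(F)F)[C:4]#[N+:3][S-:7]`: a chain in which C4 is joined to N3 by a triple bond, N3 carries a formal positive charge and the terminal S7 a formal negative charge. On its other side C4 bears a carbonyl group, and that carbonyl carbon carries a trifluoromethyl group. The other molecule is `C[C:5](c1c(F)c(F)c(F)c(F)c1F)=[O:1]`, a ketone in which C5 is double-bonded to O1 and bears a methyl group and a benzene ring with five fluorine atoms. The reaction as drawn is `O=C(C(F)(F)F)[C:4]#[N+:3][S-:7].C[C:5](c1c(F)c(F)c(F)c(F)c1F)=[O:1]>>C[C@@:5]1(c2c(F)c(F)c(F)c(F)c2F)[C:4](C(=O)C(F)(F)F)=[N:3][S:7][O:1]1`. As drawn, from left to right, this step is a 1,3-dipolar cycloaddition of a nitrile sulfide to a carbonyl group. This way round is one of two ways in which these two partners could add; calculation alone does not settle which way such partners take in an experiment.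

Reading the two sides against each other gives the bonds at stake. Two new bonds form, C4-C5 and S7-O1. The triple bond C4-N3 appears as a double bond on the product side, and C5-O1 drops to a single bond. The product holds a five-membered ring. Going round it from C5, the atoms are C4, N3, S7 and O1. In the product S7 is bonded to N3 and O1, and C4 is bonded to N3, to C5 and to its carbonyl group. C5 keeps its methyl group and its fluorinated ring, and in the product it is a stereocentre.

Throughout, the setting, unless another is named: electronic energy, B3LYP-D3(BJ)/def2-SVP, the gas phase, with a barrier measured from the complex of the two partners. By bond order is meant the Wiberg bond order in the IAO basis. How far apart do C4 and C5 stand, and S7 and O1, at a point near the start of the stretch in which the bonds change? 3% of the way along the stretch of the path in which the bonds change, the electronic energy at B3LYP-D3(BJ)/def2-SVP in the gas phase lies 11.8 kcal/mol above the complex of the two partners; C4-C5 measures 2.50 Å (bond order 0.06), S7-O1 measures 2.76 Å (0.04).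

Where does the transition state lie? The transition state is reached at 50% of the stretch of the path in which the bonds change. How high does it stand? The calculation arrives at a barrier that comes to 23.2 kcal/mol in electronic energy above the complex of the two partners at B3LYP-D3(BJ)/def2-SVP in the gas phase. Beside it stands a barrier that comes to 21.6 kcal/mol in electronic energy above the complex of the two partners at ωB97M-V/def2-TZVP//B3LYP-D3(BJ)/def2-SVP in the gas phase. How far have the two forming bonds changed there? The two forming bonds have made 41% of their change in bond order at the transition state, on average: by that measure (under 40% early, over 60% late) it is central; where it lies on the way, in per cent of the stretch, is another measure. Along the path the bonds change in one stage.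

Past the transition state, C4-C5 and S7-O1 are again the bonds to look at. 76% of the way along the stretch of the path in which the bonds change, the electronic energy at B3LYP-D3(BJ)/def2-SVP in the gas phase lies 14.3 kcal/mol above the complex of the two partners; C4-C5 measures 1.65 Å (bond order 0.82), S7-O1 measures 2.18 Å (0.62). From the point at 76% of that stretch the energy has 21.6 kcal/mol yet to fall to the minimum at the product end of the path. The step has a -7.3 kcal/mol reaction energy in electronic energy between the minima at the two ends of the path at B3LYP-D3(BJ)/def2-SVP in the gas phase. With the geometries unchanged, a better level, ωB97M-V/def2-TZVP, gives this step a reaction energy of -24.7 kcal/mol.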